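`C[C:4](C)=[O+:3][O-:6].Fc1c(F)c(F)c(C[SH:7])c(F)c1F`

Which of the bonds C4-S7, O6-H7 and S7-H7 have to be made, and which have to be broken, in `C[C:4](C)=[O+:3][O-:6].Fc1c(F)c(F)c(C[SH:7])c(F)c1F>>C[C:4](C)([O:3][OH:6])[S:7]Cc1c(F)c(F)c(F)c(F)c1F`? As drawn, from left to right, this step is an addition of the S-H bond of a single thiol molecule across a carbonyl oxide, computed in the gas phase.

C4-S7 forms and joins the two molecules of the left side. O6-H7 forms as well, and S7-H7 breaks: H7 passes from S7 to O6.

Does another drawn bond change? C4-O3 drops to a single bond.

What is the molecule that supplies C4? The carbonyl oxide `C[C:4](C)=[O+:3][O-:6]` has two methyl groups on C4 and a double bond from C4 to O3. O3 carries a formal positive charge and a single bond to O6. O6 carries a formal negative charge and has no other partner.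

What is the molecule that supplies S7? The thiol `Fc1c(F)c(F)c(C[SH:7])c(F)c1F` has H7 on S7, and its other partner is a methylene carbon. That methylene carbon stands on a six-membered benzene ring, and each of the five remaining ring carbons carries a fluorine atom.

What stands on the right side? One uncharged molecule, `C[C:4](C)([O:3][OH:6])[S:7]Cc1c(F)c(F)c(F)c(F)c1F`. C4 has four single bonds in it: two to methyl carbons, one to O3 and one to S7. O3 links C4 to O6, and H7 ends that chain, which makes a hydroperoxide group on C4. S7 is now a thioether sulfur between C4 and the methylene carbon of the fluorinated benzyl group.

The geometries come from B3LYP-D3(BJ)/def2-SVP and stay the same at both levels; reaction energies are differences between the separate, relaxed molecules of the two sides; the energies are electronic, in the gas phase. The reaction energy of this step is -43.8 kcal/mol at M06-2X/def2-TZVP, -43.0 kcal/mol at ωB97M-V/def2-TZVP: a shift of +0.8 kcal/mol. Among the 92 steps counted for this class, shifts run from +0.7 kcal/mol to +1.2 kcal/mol in eight cases of ten, with a median of +0.9 kcal/mol; among those counted, this step lies inside that span. For a further step in this class, the estimate of the reaction energy at ωB97M-V/def2-TZVP is the value at M06-2X/def2-TZVP plus 0.9 kcal/mol, give or take 0.3 kcal/mol, as far as that span reaches from the median; such a margin covers the move from one level to the other and says nothing of the error left at the second. On this step: -43.8 kcal/mol plus 0.9 kcal/mol gives -42.9 kcal/mol, against -43.0 kcal/mol at ωB97M-V/def2-TZVP; the difference, 0.1 kcal/mol, is inside the margin; the rule aside, 0.8 kcal/mol separates the value at M06-2X/def2-TZVP from the value at ωB97M-V/def2-TZVP.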